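Question: for the rearrangement `C=N/[C:8](=[CH:7]/N=[C:1]=[CH2:4])[CH3:5]>>C=N[C:8]([CH:7]1N=[C:1]1[CH3:4])=[CH2:5]`, follow the changing bonds along the computed path and state where the transition state lies, in which order the bonds change, and what the barrier is.

The reacting atoms are C1, C4, H5, C5, C8 and C7, and at the transition state they form a ring of six atoms. Going round it in the reactant `[CH2:4]=[C:1]=N/[CH:7]=[C:8](\[CH3:5])N=C`: C1 and C4 are the two carbons of the cumulated end group, with C4 as its terminal methylene; H5 is one hydrogen of the methyl group C5; C5 stands on C8; C8 is drawn with a double bond to C7; and C7 carries the nitrogen that leads back to C1. In the product `C=N[C:8](=[CH2:5])[CH:7]1N=[C:1]1[CH3:4]` this nitrogen, C7 and C1 make up a three-membered ring, and C4 has become a methyl group on it.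

The list of changes can be read from the two structures. C7-C1 forms and closes the small ring. C5-H5 breaks, and C4-H5 forms, so the hydrogen passes from one carbon to the other. C8-C5 rises to a double bond, C7-C8 drops to a single bond, and C4-C1 drops to a single bond.

Three questions are open. Does the ring closure go along with the transfer of the hydrogen, or does one come before the other? Where on the path does the transition state lie? How high is the barrier?

Two conventions are needed for what comes next: by bond order is meant the Wiberg bond order in the IAO basis, by charge the IAO charge; and unless something else is named, an energy here is an electronic energy at B3LYP-D3(BJ)/def2-SVP in the gas phase, and a barrier is counted from the minimum at the reactant end of the path.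

The place to look near the reactant end is the distance between C7 and C1, next to the two distances from H5 to its carbons. In the calculation, at 26% of the stretch of the path in which the bonds change the electronic energy at B3LYP-D3(BJ)/def2-SVP in the gas phase is 43.7 kcal/mol above the minimum at the reactant end of the path, with C4-H5 at 2.14 Å (bond order 0.04), C7-C1 at 1.81 Å (0.30), C5-H5 at 1.11 Å (0.88).

As for the sequence of the ring closure and the hydrogen transfer, along the path C7-C1 changes before C4-H5, and along the path C7-C1 changes before C5-H5. For the two bonds to the hydrogen, along the path C5-H5 and C4-H5 change together. Each bond has its own midpoint: C7-C1 is half changed at 43% of the stretch of the path in which the bonds change, while C5-H5 is half changed at 68% of that stretch and C4-H5 is half changed at 71% of that stretch.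

Where is the top of the path among these midpoints? The computed path shows that the transition state comes at 67% of that stretch.

What remains to look at is the product end, where H5 stands at C4 and the three-membered ring is in place: at 99% of the stretch of the path in which the bonds change the electronic energy at B3LYP-D3(BJ)/def2-SVP in the gas phase is 32.4 kcal/mol above the minimum at the reactant end of the path, with C4-H5 at 1.11 Å (bond order 0.87), C7-C1 at 1.48 Å (0.91), C5-H5 at 2.02 Å (0.04).

Now the height of the top. The path itself has a barrier of 59.8 kcal/mol in electronic energy above the minimum at the reactant end of the path at B3LYP-D3(BJ)/def2-SVP in the gas phase. On the same geometries the second level gives a barrier of 59.3 kcal/mol in electronic energy above the minimum at the reactant end of the path at ωB97M-V/def2-TZVP//B3LYP-D3(BJ)/def2-SVP in the gas phase.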